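`Cc1ccc(C[S:8]C)cc1.C[CH2:1][Br:7]`

Let us begin with what the drawing shows. The sulfur S8 carries a methyl group and a benzyl group, and the ring of that benzyl group bears a methyl group para to the benzylic carbon. The carbon C1 carries a methyl group, two hydrogens and the bromine Br7. Neither partner has a formal charge. We write the step on the board: `Cc1ccc(C[S:8]C)cc1.C[CH2:1][Br:7]>>Cc1ccc(C[S@@+:8](C)[CH2:1]C)cc1.[Br-:7]`. S8-C1 forms and C1-Br7 breaks. The right side of the board has a positive charge on S8 and a free bromide ion. The step drawn here, read from left to right, is a bimolecular alkylation of a sulfide by an alkyl halide to a sulfonium salt.

What should we look for? From the structures alone, one would expect the lone pair of S8 to attack C1 from the side opposite Br7. The forecaster pictured C1-Br7 stretching and finally breaking while S8-C1 would form. The forecaster reasoned that this backside attack would couple the two bond changes in one stage, with no intermediate on either side. The forecaster guessed a figure for the barrier on the way from two neutral partners to ions. The transition state should be central. The forecaster expected C1-Br7 to lead S8-C1 along the path.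

Before we walk the path, one convention: what follows is electronic energy at B3LYP-D3(BJ)/ma-def2-SVP (with p functions on hydrogen) in a conductor-like polarizable continuum model of acetonitrile wherever nothing else is named, with each barrier counted from the complex of the two partners; the geometries were optimised in that medium too. The bond orders are of Wiberg's kind, in the IAO basis. Now we walk from the reactant end toward the product end.

We keep our eyes on C1 and its two neighbours in the change, S8 and Br7. 2% into the stretch of the path in which the bonds change, the electronic energy at B3LYP-D3(BJ)/ma-def2-SVP (with p functions on hydrogen) in a conductor-like polarizable continuum model of acetonitrile stands at 5.1 kcal/mol above the complex of the two partners; S8-C1 is 2.98 Å long (bond order 0.04), C1-Br7 is 2.11 Å long (0.88).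

In how many stages do the bonds change? The blind forecast that the path would run in one stage holds: along the path the bonds change in one stage.

Where does the transition state lie? The transition state lies at 48% of the stretch of the path in which the bonds change. The blind forecast that the transition state would be central holds: the two forming and breaking bonds have made 47% of their change in bond order at the transition state, on average: by that measure (under 40% early, over 60% late) it is central; where it lies on the way, in per cent of the stretch, is another measure.

On the sequence of C1-Br7 and S8-C1, the blind forecast that C1-Br7 would change before S8-C1 along the path has the numbers leaning in its favour: the bond orders near the transition state put C1-Br7 ahead, though not by enough on every measure for a firm call.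

How high is the pass at C1? The climb comes out as a barrier of 20.8 kcal/mol in electronic energy above the complex of the two partners at ωB97M-V/def2-TZVP//B3LYP-D3(BJ)/ma-def2-SVP (with p functions on hydrogen) in a conductor-like polarizable continuum model of acetonitrile. Beside it stands a barrier of 15.0 kcal/mol in electronic energy above the complex of the two partners at B3LYP-D3(BJ)/ma-def2-SVP (with p functions on hydrogen) in a conductor-like polarizable continuum model of acetonitrile. The blind forecast of 20.0 kcal/mol for the barrier in electronic energy above the complex of the two partners at B3LYP-D3(BJ)/ma-def2-SVP (with p functions on hydrogen) in a conductor-like polarizable continuum model of acetonitrile came out 5.0 kcal/mol too high.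

Back to S8-C1 and C1-Br7. 49% into the stretch of the path in which the bonds change, the electronic energy at B3LYP-D3(BJ)/ma-def2-SVP (with p functions on hydrogen) in a conductor-like polarizable continuum model of acetonitrile stands at 15.0 kcal/mol above the complex of the two partners; S8-C1 is 2.50 Å long (bond order 0.39), C1-Br7 is 2.57 Å long (0.41). The point at 49% of that stretch is not the path's end: its energy stands 26.7 kcal/mol above the minimum at the product end of the path. The calculation gives a reaction energy of -11.7 kcal/mol in electronic energy between the minima at the two ends of the path at B3LYP-D3(BJ)/ma-def2-SVP (with p functions on hydrogen) in a conductor-like polarizable continuum model of acetonitrile.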